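`Cc1ccc(/[CH:8]=[CH:3]/[C:7](C)(C)[O:5][C:4]#[N:9])cc1`

Start with what hangs on the reacting atoms. C7 carries two methyl groups and the oxygen O5, and O5 carries the cyano group, made up of C4 and N9. C7 is joined to C3, and C3 is double-bonded to C8. C8 carries an aryl ring with a methyl group at its para position. The step as drawn is `Cc1ccc(/[CH:8]=[CH:3]/[C:7](C)(C)[O:5][C:4]#[N:9])cc1>>Cc1ccc([C@@H:8]([CH:3]=[C:7](C)C)[N:9]=[C:4]=[O:5])cc1`.

As drawn, from left to right, this step is a [3,3]-sigmatropic rearrangement of an allylic cyanate or thiocyanate to an isocyanate or isothiocyanate.

N9-C8 forms and O5-C7 breaks. In the same step C3-C7 rises to a double bond, C3-C8 drops to a single bond, C4-O5 rises to a double bond and C4-N9 drops from a triple to a double bond. At the transition state the reacting atoms form a ring of six atoms.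

From the structures one would expect this shift to be easy. The forecaster reasoned that the two methyl groups on C7 had already loosened the carbon-oxygen bond. It reasoned that the aryl ring would take up positive character at C8, helped by the ring's own methyl group. The forecaster expected a barrier below that of an unsubstituted allyl cyanate. The reaction should be clearly exothermic, with the isocyanate much more stable than the cyanate and the trisubstituted alkene adding to the gain. It reasoned that the lost conjugation between the alkene and the aryl ring would offset only part of that.

Now for the numbers: unless the sentence names something else, read every energy as electronic energy at ωB97M-V/def2-TZVP on geometries from B3LYP-D3(BJ)/def2-SVP in the gas phase and every barrier as measured from the reactant at its lowest located minimum. The climb to the saddle point comes out as a barrier of 14.5 kcal/mol above the reactant at its lowest located minimum, in electronic energy at ωB97M-V/def2-TZVP//B3LYP-D3(BJ)/def2-SVP in the gas phase. On that climb, the blind forecast of 18.0 kcal/mol for the barrier in electronic energy above the reactant at its lowest located minimum at ωB97M-V/def2-TZVP//B3LYP-D3(BJ)/def2-SVP in the gas phase came out 3.5 kcal/mol too high.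

The same saddle point can be priced with other methods, and with the saddle point and the minima on both sides kept as optimised at B3LYP-D3(BJ)/def2-SVP, the barrier in electronic energy above the reactant at its lowest located minimum in the gas phase comes to 8.5 kcal/mol at B3LYP-D3(BJ)/def2-SVP, 12.3 kcal/mol at PBE0-D3(BJ)/def2-SVP, 10.3 kcal/mol at PBE0-D3(BJ)/def2-TZVP and 14.5 kcal/mol at ωB97M-V/def2-TZVP. Read as a shift, with B3LYP-D3(BJ)/def2-SVP as the reference, PBE0-D3(BJ)/def2-SVP//B3LYP-D3(BJ)/def2-SVP gives a barrier, counted from the reactant at its lowest located minimum, that is 3.8 kcal/mol higher, in electronic energy in the gas phase. Likewise, with B3LYP-D3(BJ)/def2-SVP as the reference, PBE0-D3(BJ)/def2-TZVP//B3LYP-D3(BJ)/def2-SVP gives a barrier, counted from the reactant at its lowest located minimum, that is 1.8 kcal/mol higher, in electronic energy in the gas phase.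

The step ends at the isocyanate `CC(C)=C[C@@H](N=C=O)c1ccc(C)cc1`. The calculation gives a reaction energy that comes to -20.2 kcal/mol between the minima at the two ends of the path, in electronic energy at ωB97M-V/def2-TZVP//B3LYP-D3(BJ)/def2-SVP in the gas phase. The geometry method shows a reaction energy that comes to -23.8 kcal/mol between the minima at the two ends of the path, in electronic energy at B3LYP-D3(BJ)/def2-SVP in the gas phase. The step has a reaction energy that comes to -20.2 kcal/mol between the reactant and the product, each at its lowest located minimum, in electronic energy at ωB97M-V/def2-TZVP//B3LYP-D3(BJ)/def2-SVP in the gas phase. The blind forecast of -19.0 kcal/mol for the reaction energy in electronic energy between the reactant and the product, each at its lowest located minimum at ωB97M-V/def2-TZVP//B3LYP-D3(BJ)/def2-SVP in the gas phase came out 1.2 kcal/mol too high, which counts as a hit.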